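If all I have is the drawing of this step, how far can I get toward its transition state?

Start with what the forecaster could see and what it could not. It had the structures, the bonds that change, the level and the medium, and it had no number from the calculation at all. The drawing was its whole evidence, so let us read it the way you would on paper. Here is the step: `N#C[C:10]1=[C:3](C#N)[C@@:6]2(C=O)[CH:5]=[CH:11][C@@H:2]1[CH2:8][CH2:1]2>>N#C[c:10]1[c:3](C#N)[c:6](C=O)[cH:5][cH:11][cH:2]1.[CH2:8]=[CH2:1]`.

The step drawn here, read from left to right, is a retro-Diels-Alder loss of an alkene from a bicyclooctadiene to an arene.

Look at the left side of the arrow first. C6 and C2 are the two bridgeheads, and three bridges join them. One bridge runs through C3 and C10, joined by a double bond, with a cyano group on each. A second runs through C5 and C11, also joined by a double bond. The third is the pair C1 and C8, joined by a single bond. C6 carries the aldehyde group and C2 carries a hydrogen. Two bonds break, C6-C1 and C2-C8. C8-C1 rises to a double bond. That pair leaves as `C=C`, and the six remaining carbons stay as the ring of `N#Cc1cccc(C=O)c1C#N`.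

From this the forecaster reasoned that forming an arene and releasing an alkene would supply a very large driving force. The forecaster concluded that such a driving force should give an early transition state. Both breaking bonds should then be stretched only moderately. The two bonds should also differ. The forecaster argued that the aldehyde group and the dicyano-substituted part of the ring would stabilise C6 as C6-C1 stretched. C2 should have less help of this kind, so C6-C1 was expected to be the longer of the two at the transition state. The forecaster also reasoned that the cyano and aldehyde groups would lower the barrier relative to the unsubstituted bicyclic. From all this the forecaster guessed one figure for the barrier and one for each length.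

You asked how far the drawing takes you, so let us go through the calculation one item at a time, beginning at the bridgehead with the aldehyde group. The structures give C6-C1 at 1.59 Å at the reactant end of the path, and then C6-C1 at 2.19 Å at the transition state. The forecast of 2.28 Å for C6-C1 proved 0.09 Å too long, which counts as a hit.

Now the bridgehead with the hydrogen. The second breaking bond has C2-C8 at 1.57 Å at the reactant end of the path, and then C2-C8 at 2.03 Å at the transition state. The forecast of 2.12 Å for C2-C8 proved 0.09 Å too long, which counts as a hit. C6-C1 at the transition state, 2.19 Å, is longer than C2-C8, 2.03 Å.

The next question is how high the saddle point stands. Unless the sentence names something else, read every energy as electronic energy at ωB97M-V/def2-TZVP on geometries from B3LYP-D3(BJ)/def2-SVP in the gas phase and every barrier as measured from the minimum at the reactant end of the path. Take the medium up front. The barrier, counted from the reactant at its lowest located minimum, moves by 1.0 kcal/mol on the way from the gas phase into a conductor-like polarizable continuum model of acetonitrile, at B3LYP-D3(BJ)/def2-SVP, in electronic energy: the two values count as about the same. Then the other solvent. The barrier, counted from the reactant at its lowest located minimum, moves by 0.5 kcal/mol on the way from the gas phase into a conductor-like polarizable continuum model of toluene, at B3LYP-D3(BJ)/def2-SVP, in electronic energy: the two values count as about the same.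

Now the height itself, method by method. Level after level on the same structures (the saddle point and the minima on both sides, from B3LYP-D3(BJ)/def2-SVP), the barrier in electronic energy above the minimum at the reactant end of the path in the gas phase reads 26.5 kcal/mol at B3LYP-D3(BJ)/def2-SVP, 32.8 kcal/mol at PBE0-D3(BJ)/def2-SVP, 30.8 kcal/mol at PBE0-D3(BJ)/def2-TZVP, 33.8 kcal/mol at ωB97X-D/6-311+G(d,p) and 33.5 kcal/mol at ωB97M-V/def2-TZVP. The blind forecast of 31.0 kcal/mol for the barrier in electronic energy above the minimum at the reactant end of the path at ωB97M-V/def2-TZVP//B3LYP-D3(BJ)/def2-SVP in the gas phase proved 2.5 kcal/mol too low.

The energy balance of the whole step comes to a -0.2 kcal/mol reaction energy at ωB97M-V/def2-TZVP//B3LYP-D3(BJ)/def2-SVP in the gas phase, in electronic energy, between the minima at the two ends of the path. At this level and by this measure, the driving force is smaller than the very large one the forecaster expected. The path has a single stage.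

That leaves the look of the transition state, and for that one definition is needed: by bond order is meant the Wiberg bond order in the IAO basis, by charge the IAO charge, at B3LYP-D3(BJ)/def2-SVP. At the saddle point the breaking bonds show C6-C1 with a bond order of 0.40 at the transition state and C2-C8 with a bond order of 0.51. The departing pair shows C8-C1 with a bond order of 1.42. The bonds from C6 into the ring show C6-C3 with a bond order of 1.16 and C6-C5 with a bond order of 1.18. Those from C2 show C10-C2 with a bond order of 1.15 and C2-C11 with a bond order of 1.18. The two bonds drawn double in the reactant show C3-C10 with a bond order of 1.48 and C11-C5 with a bond order of 1.69.

Next, the progress of each breaking bond. C6-C1 stands at 56% of its change in bond order, and C2-C8 stands at 47% of its change in bond order. For the pair, on average the two breaking bonds stand at 51% of their change in bond order, with a synchronicity of 0.91 at the transition state. The blind forecast that the transition state would be early does not hold: this is a central transition state.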